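Which bonds change when `CC(C)C[C:6]1=[CH:1][CH2:7][S:5][CH:3]=[CH:9]1>>CC(C)C/[C:6]([CH:1]=[CH2:7])=[CH:9]/[CH:3]=[S:5]` is read from left to right?

S5-C7 breaks, S5-C3 rises to a double bond, C7-C1 rises to a double bond, and C6-C9 rises to a double bond. C1-C6 drops to a single bond, and C9-C3 drops to a single bond.

The step drawn here, read from left to right, is a six-electron ring opening of a 2H-thiopyran, in which the bond from sulfur to the saturated ring carbon breaks, to an open-chain thiocarbonyl compound with a cis middle double bond.

Take the two sides in turn, beginning with the left. The reactant is a ring of six atoms, one of them sulfur, with two carbon-carbon double bonds in it. C7 is the saturated ring carbon, a methylene. C3 is the ring carbon on the other side of sulfur, and it carries one hydrogen. The isobutyl group sits on C6, the ring atom opposite S5.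

On the right the ring is open, and the same six atoms make a chain from C7 through C1, C6, C9 and C3 to S5. C7 and C1 make up a vinyl group at one end of that chain. C3 and S5 make up the thiocarbonyl group at the other end. C6-C9 is the middle double bond, and C9 carries one hydrogen.

Everything here is at B3LYP-D3(BJ)/def2-SVP in the gas phase, the geometries and harmonic frequencies too; each reaction energy is the difference between the reactant and the product, each at its lowest located minimum: what the product side has, less what the reactant side has; throughout this class one molecule becomes another. In electronic energy the reaction energy is 14.0 kcal/mol, with zero-point energy 13.2 kcal/mol: this step's correction comes to -0.8 kcal/mol. Zero-point energy is what vibrations hold even at absolute zero; as many molecules leave as entered, and what changes is how stiff the vibrations are. Over 14,077 computed steps of every class in which one molecule becomes another (up to 26 non-hydrogen atoms), the median correction is 0.0 kcal/mol, four in five from -0.9 kcal/mol to +1.8 kcal/mol; for any such step of a class not counted here the electronic reaction energy stands as the estimate; margin 1.8 kcal/mol. In this one class 290 steps are counted: median correction -1.0 kcal/mol, four fifths of them between -1.2 kcal/mol and -0.8 kcal/mol; the step told here stands at the upper end of that range. The reaction energy with zero-point energy of a further step of this class is estimated by its electronic reaction energy less 1.0 kcal/mol, the margin being 0.2 kcal/mol, as far as that range reaches from the median; both margins are on the correction between the two kinds of energy, neither on the level's own error. Here the rule by the count of molecules leaves 14.0 kcal/mol as it stands, and the calculation gives 13.2 kcal/mol: a gap of 0.8 kcal/mol, inside that rule's margin of 1.8 kcal/mol. Worked with the class's median, 14.0 kcal/mol less 1.0 kcal/mol comes to 13.0 kcal/mol, 0.2 kcal/mol from the computed 13.2 kcal/mol, inside the class's margin of 0.2 kcal/mol; the nearer estimate is the class's.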